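Look at what sits on the reacting atoms in `Fc1c(F)c(F)c(/[CH:2]=[CH:5]/[CH2:7][O:9][C:3]#[N:4])c(F)c1F>>Fc1c(F)c(F)c([C@@H:2]([N:4]=[C:3]=[O:9])[CH:5]=[CH2:7])c(F)c1F`. On the left, C2 is an alkene carbon that carries the pentafluorophenyl group and one hydrogen. All five remaining positions of that aryl ring carry fluorine. C5, the partner of C2 in the double bond, carries one hydrogen and joins to C7, a methylene carbon. C7 holds O9, and O9 holds the cyano group, with C3 triple-bonded to N4. So the left-hand structure is an allyl cyanate, with the aryl group on the alkene carbon that is remote from the oxygen.

On the right, C2 holds four different groups: the pentafluorophenyl group, a hydrogen, N4 and C5. It is a stereocentre as drawn, and the left-hand structure has none. C5 is now double-bonded to C7, which makes a vinyl group with C7 at its open end. N4 holds C3, and C3 holds O9, with a double bond on each side of C3: an isocyanate group.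

No atom enters or leaves, so the two structures are isomers. Every hydrogen stays on its carbon, and the aryl group stays on C2. C5 keeps both its carbon neighbours and changes which of them it shares the double bond with. The carbon that ends up bearing nitrogen is C2, and the carbon that held oxygen, C7, ends up bearing none.

Walk along the chain from N4: C3, O9, C7, C5, C2. That is six atoms in a row, and one bond forms between the two ends of the row while one bond breaks in its middle. At the transition state these six atoms form a ring. How high is the pass between the two structures?

Each number in a solvent rests on single points at the gas-phase geometries, in electronic energy at B3LYP-D3(BJ)/def2-SVP, and is set against the gas phase; the barrier is counted from the minimum at the reactant end of the path; up to 0.5 kcal/mol counts as about the same. The calculation finds a barrier of 13.5 kcal/mol in the gas phase for this rearrangement. In the conductor-like model acetonitrile lowers the barrier by 0.8 kcal/mol and toluene lowers it by 0.4 kcal/mol: the second counts as about the same as in the gas phase. In SMD acetonitrile lowers the barrier by 1.1 kcal/mol and toluene lowers it by 0.5 kcal/mol: the second counts as about the same as in the gas phase. The conductor-like model and SMD lie within 0.5 kcal/mol of each other in the barrier, for each solvent. By charge is meant the IAO charge. The labelled atoms are, as drawn, N4, C3 and O9 of the cyanate group and C7, C5 and C2 of the three-carbon chain, and at them N4-C2 forms, O9-C7 breaks, C5-C2 drops to a single bond, C7-C5 rises to a double bond, C3-O9 rises to a double bond, and N4-C3 drops from a triple to a double bond. The labelled atoms bear 0.27 e more charge, whatever its sign, at the transition state than at the reactant end of the path. In every 100 steps computed alike whose labelled atoms bear over 0.10 e more charge, signs aside, at the transition state, acetonitrile in the conductor-like model lowers the barrier in 64, raises it in 16 and leaves it about the same in 20: this step belongs to the 64 with the lower barrier; in SMD acetonitrile lowers this step's barrier.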